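The bonds to make and break are read from `C[C@@H:4]1[CH:6]=[C:1](Br)[CH2:9][C:3](=O)[O:8]1>>C/[CH:4]=[CH:6]/[C:1](Br)=[CH2:9].O=[C:3]=[O:8]`: C9-C3 and C4-O8 break, and no pair of atoms that stood apart gets a new bond. The step drawn here, read from left to right, is a retro-hetero-Diels-Alder loss of carbon dioxide from a 3,6-dihydro-2-pyranone to a diene. The starting material, `C[C@@H:4]1[CH:6]=[C:1](Br)[CH2:9][C:3](=O)[O:8]1`, is a six-membered ring ester: O8 is joined to the carbonyl carbon C3 and to C4, C4 to C6, C6 by a double bond to C1, C1 to the methylene carbon C9, and C9 to C3. C4 carries a methyl group and a hydrogen and is a stereocentre; C1 carries the bromine. The product side holds two separate molecules: the diene `[CH2:9]=[C:1](Br)/[CH:6]=[CH:4]/C`, whose methylene end is C9, and carbon dioxide, `O=[C:3]=[O:8]`, built from C3, O8 and the carbonyl oxygen. C9-C1 rises to a double bond, C6-C4 rises to a double bond and O8-C3 rises to a double bond, while C1-C6 drops to a single bond. The C6-C4 double bond is drawn trans, and the stereocentre at C4 is gone. The comparison is of electronic energies in the gas phase; reaction energies are differences between the separate, relaxed molecules of the two sides; the geometries come from B3LYP-D3(BJ)/def2-SVP and stay the same at both levels. This step's reaction energy is -2.4 kcal/mol at B3LYP/def2-SVP and 2.2 kcal/mol at B3LYP-D3(BJ)/def2-SVP, a shift of +4.6 kcal/mol; the reaction energy's sign turns between the two levels. Over 492 counted steps of this class, the median shift is +4.3 kcal/mol and eight of ten fall between +3.6 kcal/mol and +5.9 kcal/mol; this step is among those counted and lies inside that span. As to a further step of the class, the class's rule gives that step's reaction energy at B3LYP-D3(BJ)/def2-SVP as the one at B3LYP/def2-SVP plus 4.3 kcal/mol, with a margin of 1.6 kcal/mol (how far that span reaches from its median); the margin is on the shift between the two levels alone, not on how accurate either level is. This step by the rule: -2.4 kcal/mol plus 4.3 kcal/mol comes to 1.9 kcal/mol; the calculation at B3LYP-D3(BJ)/def2-SVP has 2.2 kcal/mol, 0.3 kcal/mol away, inside the margin.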